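How far does the barrier of `O=[C:4]1[CH:6]=[C:1](c2ccccc2)[C@H:7]1c1ccncc1>>O=[C:4]=[CH:6]/[C:1](c1ccccc1)=[CH:7]/c1ccncc1` depend on the level of theory?

Let us begin with the bonds. C4-C7 breaks, and that opens the four-membered ring made of C4, C6, C1 and C7. No new bond forms between atoms that were apart. Along the chain that is left, C4-C6 rises to a double bond, C1-C7 rises to a double bond, and C6-C1 drops to a single bond. The groups stay where they are drawn: C4 keeps its oxygen, C1 its phenyl ring, C7 its pyridine ring. In the product C4 carries two double bonds, one to the oxygen and one to C6, and the chain runs on through C1 to C7. The step drawn here, read from left to right, is an electrocyclic ring opening of a cyclobutenone to a vinylketene.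

The saddle point of this step and the minima on both sides were optimised at B3LYP-D3(BJ)/def2-SVP, and each further level you will meet is a single point on those structures. So two questions stand open. What does each further level do to the number from the optimisation's own level? And how high is the barrier at each of them? Barriers are counted from the minimum at the reactant end of the path; unless something else is named they are given in electronic energy, in the gas phase, at B3LYP-D3(BJ)/def2-SVP.

Take the shifts first, one level at a time. Begin with the level that shares its basis set with the optimisation. In electronic energy in the gas phase, the change from B3LYP-D3(BJ)/def2-SVP to B3LYP/def2-SVP//B3LYP-D3(BJ)/def2-SVP moves the barrier, counted from the minimum at the reactant end of the path, by 0.6 kcal/mol, which counts as about the same. Now keep that functional and take a different basis set. In electronic energy in the gas phase, the change from B3LYP-D3(BJ)/def2-SVP to B3LYP/6-31G(d)//B3LYP-D3(BJ)/def2-SVP moves the barrier, counted from the minimum at the reactant end of the path, by 0.7 kcal/mol, which counts as about the same (this shift includes the effect of dropping the dispersion correction). Then comes a different functional with a basis set of its own. In electronic energy in the gas phase, the change from B3LYP-D3(BJ)/def2-SVP to M06-2X/6-311+G(d,p)//B3LYP-D3(BJ)/def2-SVP raises the barrier, counted from the minimum at the reactant end of the path, by 3.3 kcal/mol. The last level brings one more functional and one more basis set. In electronic energy in the gas phase, the change from B3LYP-D3(BJ)/def2-SVP to ωB97M-V/def2-TZVP//B3LYP-D3(BJ)/def2-SVP raises the barrier, counted from the minimum at the reactant end of the path, by 4.4 kcal/mol.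

Now the barriers themselves, in the same order. The optimisation's own level supplies the starting figure, a barrier of 19.8 kcal/mol in electronic energy above the minimum at the reactant end of the path at B3LYP-D3(BJ)/def2-SVP in the gas phase. The level with the shared basis set comes to a barrier of 20.4 kcal/mol in electronic energy above the minimum at the reactant end of the path at B3LYP/def2-SVP//B3LYP-D3(BJ)/def2-SVP in the gas phase. Its partner with the other basis set shows a barrier of 20.5 kcal/mol in electronic energy above the minimum at the reactant end of the path at B3LYP/6-31G(d)//B3LYP-D3(BJ)/def2-SVP in the gas phase. The next level has a barrier of 23.1 kcal/mol in electronic energy above the minimum at the reactant end of the path at M06-2X/6-311+G(d,p)//B3LYP-D3(BJ)/def2-SVP in the gas phase. The last one has a barrier of 24.2 kcal/mol in electronic energy above the minimum at the reactant end of the path at ωB97M-V/def2-TZVP//B3LYP-D3(BJ)/def2-SVP in the gas phase.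

One question remains: what separates the ring at one end of the path from the open chain at the other? The optimisation's own level has a 0.4 kcal/mol reaction energy in electronic energy between the minima at the two ends of the path at B3LYP-D3(BJ)/def2-SVP in the gas phase. Taking the levels in the same order, the calculation next has a 1.2 kcal/mol reaction energy in electronic energy between the minima at the two ends of the path at B3LYP/def2-SVP//B3LYP-D3(BJ)/def2-SVP in the gas phase. Then stands a 2.2 kcal/mol reaction energy in electronic energy between the minima at the two ends of the path at B3LYP/6-31G(d)//B3LYP-D3(BJ)/def2-SVP in the gas phase. The third single point has a 0.8 kcal/mol reaction energy in electronic energy between the minima at the two ends of the path at M06-2X/6-311+G(d,p)//B3LYP-D3(BJ)/def2-SVP in the gas phase. The fourth has a 2.5 kcal/mol reaction energy in electronic energy between the minima at the two ends of the path at ωB97M-V/def2-TZVP//B3LYP-D3(BJ)/def2-SVP in the gas phase.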